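Let us put the step on the board and stand back from it: `[C@H](C#CC#CC/C=C\CCCCCC=C)([CH:9]=[CH2:6])O.[C:5](C1CCCCC1)#[N+:1][O-:7]>>C(CC/C=C\CC#CC#C[C@@H]([C@@H:9]1[O:7][N:1]=[C:5]([CH2:6]1)C1CCCCC1)O)CCC=C`.

The forecaster judged the terminal alkene to be unactivated. The forecaster had the drawings, the bonds that change, the method and what was asked, and no number. In kind, the step is a cycloaddition of a nitrile oxide to a terminal alkene. We can read a few things off the drawing ourselves. C6-C5 and C9-O7 are new bonds in the product, the cyclohexyl group stays on C5, and the hydroxyl-bearing carbon stays on C9. The two triple bonds and the two remote alkenes look the same on both sides of the arrow.

Now we follow the forecaster toward a barrier. The forecaster expected the bending of the nitrile oxide at C5 and N1 to be the main cost of the transition state. It reasoned that the cyclohexyl group would be a mild donor and would add little hindrance. It thought that the carbinol substituent would slightly lower the acceptor orbital of the alkene. The forecaster assumed that attractive contacts would hold the partners together before reaction, with the hydroxyl group taking part. It reasoned that some of this attraction would be lost at the saddle point and that this loss would add to the barrier. The forecaster inferred a figure for the barrier from these costs.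

Then come the two new bonds. The forecaster judged that C6-C5 would be the shorter of them at the transition state, because C6 would be the open terminus with the largest orbital coefficient. It reasoned that C9-O7 would be the longer one, because C9 would be substituted and bonding to oxygen should develop later.

Now we go to the calculation. The neural network potential OrbMol v2 supplied energies and geometries. The potential imitates ωB97M-V with def2-TZVPD. Energies and geometries both carry a correction from a small network trained on similar steps at the potential's target DFT level. The zero is the partners' complex, with gas-phase electronic energy.

How high is the step? The calculation shows a 16.3 kcal/mol barrier, and the blind forecast of 16.0 kcal/mol for the barrier lies 0.3 kcal/mol under the calculated value. For the whole step we write a -44.5 kcal/mol reaction energy, between the minima at either end on the board. The start is one located arrangement of the partners, in one conformer, which need not be the lowest.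

Next we look inside the saddle point, bond by bond. GFN2-xTB supplied both the charges and the Wiberg bond orders. In the reacting alkene we find a C9-C6 bond order of 1.68 at the transition state. The nitrile oxide shows a C5-N1 bond order of 2.12, beside an N1-O7 bond order of 1.33.

That leaves the two new bonds. The saddle point carries a C6-C5 bond order of 0.28, beside a C9-O7 bond order of 0.19. For scale, the product has C6-C5 of length 1.51 Å at the product end, beside a C9-O7 length of 1.44 Å at the path's product end.

Back at the saddle point, we take the distances one at a time. On the carbon side we have C6-C5 at 2.15 Å in the transition structure, and the guess of 2.22 Å for C6-C5 is 0.07 Å longer than the calculated value. On the oxygen side we have C9-O7 of length 2.28 Å in the transition state. The guess of 2.40 Å for C9-O7 is 0.12 Å longer than the calculated value. The drawing leaves out a hydrogen bond from a hydroxyl hydrogen of the substrate to O7, present at the start and at the transition state.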